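On seeing `[CH2:5]=[CH:7][N:1]=[C:6]=CC` and `C/C=[C:6]1\[CH2:5][CH:7]=[N:1]1`, the forecaster thought of a thermal ring closure of a four-atom pi system. What can be read off the drawings alone? C5 is the terminal carbon of the vinyl group, C7 its neighbour, N1 the nitrogen, and C6 the cumulene carbon next to it. A new bond, C5-C6, forms. The product is a four-membered ring with an ethylidene group outside it.

What would have to be known to put a height on the barrier? The forecaster reasoned that C6 should be ready to accept the vinyl end C5, and that this should ease the closure against an all-carbon one. It reasoned that the small ring and the twisting at the termini would cost energy at the transition state, and that the cumulene carbon could not twist freely. The methyl group was thought to be a spectator. The forecaster concluded from this weighing where the barrier should lie.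

And where along the path would the saddle point sit? The forecaster judged that the closure should be roughly thermoneutral, so it expected a transition state that is neither early nor late. It expected a C5-C6 distance at the saddle point like that of a partly made carbon-carbon bond in a pericyclic closure.

Now to the calculation, geometry to begin with. Is the located structure a saddle point at all? It has a single imaginary frequency of 703i cm-1, and the reacting atoms form a ring of four atoms there. How far apart are the two carbons that must meet? The optimised structure has C5-C6 at 2.09 Å at the transition state. The forecast of 2.15 Å for C5-C6 was 0.06 Å too long, which counts as a hit. For scale, the finished ring has C5-C6 at 1.53 Å at the product end of the path.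

A distance alone says nothing of the other three bonds, and bond orders need a definition: by bond order is meant the Wiberg bond order in the IAO basis, by charge the IAO charge, at B3LYP-D3(BJ)/def2-SVP. The saddle point shows a C5-C6 bond order of 0.51 at the transition state and a C5-C7 bond order of 1.41. Around the nitrogen it shows a C7-N1 bond order of 1.44 and a C6-N1 bond order of 1.48. Do these changes come in separate phases? In the calculation, along the path the bonds change in one stage. How much of its way has the new bond gone? By this count, C5-C6 has made 48% of its change in bond order at the transition state. On the position of the saddle point, the blind forecast that the transition state would be central holds: the saddle point is central.

What do the two ends of the path have between them in energy? A convention is needed here: what follows is electronic energy at M06-2X/def2-TZVP on geometries from B3LYP-D3(BJ)/def2-SVP in the gas phase wherever nothing else is named, with each barrier counted from the minimum at the reactant end of the path. The closure has a reaction energy in electronic energy between the minima at the two ends of the path at M06-2X/def2-TZVP//B3LYP-D3(BJ)/def2-SVP in the gas phase that comes to -1.5 kcal/mol.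

How high is the climb, and does the answer hang on the functional? Two other treatments come in turn. One of them yields a barrier of 37.6 kcal/mol in electronic energy above the minimum at the reactant end of the path at B3LYP-D3(BJ)/def2-SVP in the gas phase. Another yields a barrier of 36.0 kcal/mol in electronic energy above the minimum at the reactant end of the path at ωB97M-V/def2-TZVP//B3LYP-D3(BJ)/def2-SVP in the gas phase. The third, the one to be judged, comes out as a barrier of 37.7 kcal/mol in electronic energy above the minimum at the reactant end of the path at M06-2X/def2-TZVP//B3LYP-D3(BJ)/def2-SVP in the gas phase. As to that height, the blind forecast of 31.0 kcal/mol for the barrier in electronic energy above the minimum at the reactant end of the path at M06-2X/def2-TZVP//B3LYP-D3(BJ)/def2-SVP in the gas phase was 6.7 kcal/mol too low.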